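Exam question: by which two paths can `[CH:9]#[N+:2][NH-:1]` add across `C/[CH:4]=[CH:3]/CC#N`, and how do their transition states and barriers compare?

Start with the groups on the reacting atoms, as labelled in the two reactions below. In the three-atom molecule, C9 is a terminal carbon with one hydrogen, triply bonded to N2, which bears the formal positive charge. N2 is joined to N1, an NH end with the formal negative charge. In the alkene, C4 carries a methyl group and C3 carries a cyanomethyl group, with the cyano group one carbon removed from C3. Both alkene carbons therefore bear one carbon substituent and one hydrogen.

The fork is a matter of orientation. Path 2, `[CH:9]#[N+:2][NH-:1].C/[CH:4]=[CH:3]/CC#N>>C[C@H:4]1[NH:1][N:2]=[CH:9][C@@H:3]1CC#N`, joins C9 to C3 and N1 to C4. Path 1, `[CH:9]#[N+:2][NH-:1].C/[CH:4]=[CH:3]/CC#N>>C[C@H:4]1[CH:9]=[N:2][NH:1][C@@H:3]1CC#N`, joins C9 to C4 and N1 to C3. Two bonds form on each path, and C3-C4 drops to a single bond. Each product has a five-membered ring with a double bond between C9 and N2, and N1 keeps its hydrogen. In `C[C@H:4]1[NH:1][N:2]=[CH:9][C@@H:3]1CC#N` the methyl-bearing carbon is bonded to N1, whereas in `C[C@H:4]1[CH:9]=[N:2][NH:1][C@@H:3]1CC#N` it is bonded to C9.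

The forecaster reasoned that C9 would carry the larger frontier-orbital coefficient and would form its bond ahead of N1. The forecaster reasoned that the cyano group near C3 would pull electron density inductively and move the larger vacant-orbital coefficient to C4. The forecaster expected that C9 would therefore bond to C4. The forecaster thought that the cyanomethyl group would cost less on the carbon receiving the long bond to N1. The forecaster expected that path 1 would have the lower barrier and that the gap would be small but clear.

Unless something else is named, an energy here is an electronic energy at ωB97M-V/def2-TZVP on geometries from B3LYP-D3(BJ)/def2-SVP in the gas phase and a barrier is counted from the separated molecules. On the ordering of the two barriers: the blind forecast that path 1 would have the lower barrier does not hold: the barrier in electronic energy above the separated molecules at ωB97M-V/def2-TZVP//B3LYP-D3(BJ)/def2-SVP in the gas phase on path 1, 8.7 kcal/mol, is higher than that on path 2, 7.6 kcal/mol. The blind forecast of 1.3 kcal/mol for the gap by which path 1 would lie below the other, both barriers taken in electronic energy above the separated molecules at ωB97M-V/def2-TZVP//B3LYP-D3(BJ)/def2-SVP in the gas phase, came out 2.4 kcal/mol too large.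

Between the two saddle points, the barrier in electronic energy above the separated molecules at ωB97M-V/def2-TZVP//B3LYP-D3(BJ)/def2-SVP in the gas phase of path 1 lies 1.1 kcal/mol above that of path 2. Path 2 is favoured over path 1, of the paths computed.

Turning to the products, the reaction energy in electronic energy between the separate, relaxed molecules of the two sides at ωB97M-V/def2-TZVP//B3LYP-D3(BJ)/def2-SVP in the gas phase on path 2, -68.2 kcal/mol, and that on path 1, -67.8 kcal/mol, are about the same.

What do the two transition states look like? In both, the reacting atoms form a ring of five atoms. By bond order is meant the Wiberg bond order in the IAO basis, at B3LYP-D3(BJ)/def2-SVP. On the route to `C[C@H:4]1[NH:1][N:2]=[CH:9][C@@H:3]1CC#N`, C9-C3 has made 28% of its change in bond order at the transition state of path 2, and N1-C4 has made 25% of its change in bond order. C9-C3 and N1-C4 are about equally far along at the transition state of path 2. On the route to `C[C@H:4]1[CH:9]=[N:2][NH:1][C@@H:3]1CC#N`, C9-C4 has made 27% of its change in bond order at the transition state of path 1, and N1-C3 has made 21% of its change in bond order.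

Next comes the mean over each pair of new bonds: the mean share of their change in bond order that the two forming bonds have made at the transition state of path 2, 27%, and that at the transition state of path 1, 24%, are about the same. For the balance within each pair, the synchronicity at the transition state of path 2, 0.95, is larger than that at the transition state of path 1, 0.89. As for the position of the saddle points along the paths, the transition state is early in both paths.

Finally, the barrier in electronic energy above the separated molecules at B3LYP-D3(BJ)/def2-SVP in the gas phase on path 1, 5.3 kcal/mol, is higher than that on path 2, 4.0 kcal/mol.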